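The step as drawn is `CCC(=O)[c:3]1[cH:7][cH:11][cH:9][c:8]([O:5][CH2:13][CH:10]=[CH2:4])[cH:1]1>>CCC(=O)[C:3]1=[CH:1][C:8](=[O:5])[C@H:9]([CH2:4][CH:10]=[CH2:13])[CH:11]=[CH:7]1`. On the reactant side, O5 links ring carbon C8 to the allyl group through C13. C9 stands next to C8 and carries only a hydrogen, while the propionyl group sits on C3, across the ring from C9. In the product, C9 bears a hydrogen and the allyl group, now attached through C4, and C8 is a carbonyl carbon. The six-membered ring is a cyclohexadienone, with C3=C1 and C11=C7 as its double bonds. The bond C9-C4 forms and O5-C13 breaks, while the allyl double bond shifts from C4-C10 to C10-C13.

As drawn, from left to right, this step is a Claisen-type [3,3]-sigmatropic rearrangement of an allyl vinyl or allyl aryl ether, sulfide or amine.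

The transition state has a chair shape, with six of the labelled atoms in its ring.

The forecaster reasoned that the barrier would depend mainly on the loss of aromatic stabilization and the partial cleavage of the strong carbon-oxygen bond. It thought that the forming carbon-carbon bond and the developing carbonyl would repay this only in part. The forecaster judged that the acyl group would disfavour bond formation at C9 only slightly. The forecaster reasoned that the product should lie above the ether because the lost ring stabilization would cost more than the carbonyl and the new carbon-carbon bond would recover. It assumed that conjugation through C1 and C3 to the two carbonyl groups would win back part of that cost.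

For the discussion of energies, unless something else is named, barriers are counted from the reactant at its lowest located minimum and given in electronic energy, in the gas phase, at ωB97M-V/def2-TZVP//B3LYP-D3(BJ)/def2-SVP. On this footing the calculation finds a barrier that comes to 40.9 kcal/mol in electronic energy above the reactant at its lowest located minimum at ωB97M-V/def2-TZVP//B3LYP-D3(BJ)/def2-SVP in the gas phase. The blind forecast of 32.0 kcal/mol for the barrier in electronic energy above the reactant at its lowest located minimum at ωB97M-V/def2-TZVP//B3LYP-D3(BJ)/def2-SVP in the gas phase was 8.9 kcal/mol too low.

This bare electronic value is only the first of several quantities that can be called the barrier. Zero-point energy is the vibrational energy that a molecule retains even in its lowest vibrational state. Including it brings a barrier that comes to 39.4 kcal/mol in electronic energy with zero-point energy above the reactant at its lowest located minimum at ωB97M-V/def2-TZVP//B3LYP-D3(BJ)/def2-SVP in the gas phase. At B3LYP-D3(BJ)/def2-SVP in the gas phase, electronic energy with zero-point energy in place of electronic energy lowers the barrier, counted from the reactant at its lowest located minimum, by 1.5 kcal/mol.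

Enthalpy is the next kind of energy, and here the saddle point stands at a barrier that comes to 39.0 kcal/mol in enthalpy above the reactant at its lowest located minimum at ωB97M-V/def2-TZVP//B3LYP-D3(BJ)/def2-SVP in the gas phase. At B3LYP-D3(BJ)/def2-SVP in the gas phase, enthalpy in place of electronic energy lowers the barrier, counted from the reactant at its lowest located minimum, by 1.9 kcal/mol.

The harmonic treatment yields a barrier that comes to 40.4 kcal/mol in free energy (harmonic, 1 atm) above the reactant at its lowest located minimum at ωB97M-V/def2-TZVP//B3LYP-D3(BJ)/def2-SVP in the gas phase. At B3LYP-D3(BJ)/def2-SVP in the gas phase, free energy (harmonic, 1 atm) in place of electronic energy moves the barrier, counted from the reactant at its lowest located minimum, by 0.5 kcal/mol: the two values count as about the same.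

The treatment of low modes brings a barrier that comes to 40.0 kcal/mol in free energy (low modes after Grimme, 1 atm) above the reactant at its lowest located minimum at ωB97M-V/def2-TZVP//B3LYP-D3(BJ)/def2-SVP in the gas phase. At B3LYP-D3(BJ)/def2-SVP in the gas phase, free energy (low modes after Grimme, 1 atm) in place of electronic energy moves the barrier, counted from the reactant at its lowest located minimum, by 0.9 kcal/mol: the two values count as about the same.

The standard state remains. The harmonic entry for it is a barrier that comes to 40.4 kcal/mol in free energy (harmonic, 1 M) above the reactant at its lowest located minimum at ωB97M-V/def2-TZVP//B3LYP-D3(BJ)/def2-SVP in the gas phase. Its counterpart with the low modes treated after Grimme is a barrier that comes to 40.0 kcal/mol in free energy (low modes after Grimme, 1 M) above the reactant at its lowest located minimum at ωB97M-V/def2-TZVP//B3LYP-D3(BJ)/def2-SVP in the gas phase.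

From where is the barrier counted? The path itself begins at a minimum of its own, and from there the calculation reports a barrier that comes to 40.3 kcal/mol in electronic energy above the minimum at the reactant end of the path at ωB97M-V/def2-TZVP//B3LYP-D3(BJ)/def2-SVP in the gas phase.

The step then leads to the dienone. The path shows a 13.3 kcal/mol reaction energy in electronic energy between the minima at the two ends of the path at B3LYP-D3(BJ)/def2-SVP in the gas phase. The path also shows an 11.6 kcal/mol reaction energy in electronic energy between the minima at the two ends of the path at ωB97M-V/def2-TZVP//B3LYP-D3(BJ)/def2-SVP in the gas phase. The reaction has a 10.5 kcal/mol reaction energy in electronic energy between the reactant and the product, each at its lowest located minimum at ωB97M-V/def2-TZVP//B3LYP-D3(BJ)/def2-SVP in the gas phase. The blind forecast of 5.0 kcal/mol for the reaction energy in electronic energy between the reactant and the product, each at its lowest located minimum at ωB97M-V/def2-TZVP//B3LYP-D3(BJ)/def2-SVP in the gas phase was 5.5 kcal/mol too low.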